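The case opens with its substituents. In the diazo compound `CC(=O)[CH:4]=[N+:2]=[N-:1]`, C4 carries an acetyl group and one hydrogen and is bonded to N2, the central nitrogen, which bears the formal positive charge; N1, the terminal nitrogen, bears the formal negative charge. In the alkene `COC(OC)/[CH:6]=[CH:5]/C`, C6 carries a dimethoxymethyl group and one hydrogen, and C5 carries a methyl group and one hydrogen. The two alkene substituents stand trans to each other as drawn. The carbonyl carbon of the acetyl group is attached directly to C4, and the two methoxy groups sit on the carbon attached to C6.

The reaction as drawn is `CC(=O)[CH:4]=[N+:2]=[N-:1].COC(OC)/[CH:6]=[CH:5]/C>>COC(OC)[C@@H:6]1[C@@H:4](C(C)=O)[N:2]=[N:1][C@H:5]1C`. The step drawn here, read from left to right, is a 1,3-dipolar cycloaddition of a diazo compound to an alkene.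

Reading the two sides against each other, C4-C6 and N1-C5 are the two new bonds. C4-N2 drops to a single bond. C6-C5 drops to a single bond. The product contains a five-membered ring of three carbons and two nitrogens, the two nitrogens joined by a double bond. Each substituent stays on its carbon: the acetyl group on C4, the dimethoxymethyl group on C6, the methyl group on C5. In the ring, C4 is bonded to N2 and to C6, and C5 is bonded to N1 and to C6.

The drawing leaves open the height of the climb and the place of the transition state on the path. What follows is electronic energy at B3LYP-D3(BJ)/def2-SVP in the gas phase, with each barrier counted from the complex of the two partners, wherever nothing else is named. By bond order is meant the Wiberg bond order in the IAO basis. The path runs in one stage.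

The atoms to look at are C4 and C6, and N1 and C5. Once 24% of the stretch of the path in which the bonds change lies behind, the electronic energy at B3LYP-D3(BJ)/def2-SVP in the gas phase has come to 20.1 kcal/mol above the complex of the two partners; C4-C6 measures 2.39 Å (bond order 0.17), N1-C5 measures 2.37 Å (0.17).

Where does the transition state lie? 40% of the stretch of the path in which the bonds change lies before the transition state. How far have the bond changes come at that point? Judged by how far the bond changes have come at the transition state, 35% on average (under 40% early, over 60% late), the transition state is early; the per cent of the stretch says where it lies on the way, which is another measure. In the optimised transition state, the reacting atoms form a ring of five atoms, and the carbonyl group on C4 is s-trans, with its oxygen on the side of its bond to C4 away from the double bond C4-N2.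

How high does that structure stand? The calculation gives a barrier of 22.7 kcal/mol in electronic energy above the complex of the two partners at B3LYP-D3(BJ)/def2-SVP in the gas phase. Beside it stands a barrier of 24.9 kcal/mol in electronic energy above the complex of the two partners at ωB97M-V/def2-TZVP//B3LYP-D3(BJ)/def2-SVP in the gas phase.

Beyond the transition state, C4 and C6, and N1 and C5, are again the atoms to look at. Once 73% of the stretch of the path in which the bonds change lies behind, the electronic energy at B3LYP-D3(BJ)/def2-SVP in the gas phase has come to 7.0 kcal/mol above the complex of the two partners; C4-C6 measures 1.83 Å (bond order 0.80), N1-C5 measures 1.88 Å (0.74).

From the point at 73% of that stretch the energy has 29.4 kcal/mol yet to fall to the minimum at the product end of the path. The step has a -22.4 kcal/mol reaction energy in electronic energy between the minima at the two ends of the path at B3LYP-D3(BJ)/def2-SVP in the gas phase. With the geometries unchanged, a better level, ωB97M-V/def2-TZVP, gives this step a reaction energy of -31.0 kcal/mol.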